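The forecaster's first thought, on seeing the two molecules side by side, would be that this should be a ring closure in one kinetic event. The forecaster reasoned that the dipole adds across the triple bond of the other molecule, and it reasoned that the step should release a great deal of energy. The forecaster argued that two pi bonds are traded for two sigma bonds. From that release of energy the forecaster concluded that the transition state should lie early, and that both new bonds should still be long there.

Let us stay with that reasoning a moment longer. The forecaster pictured the methoxy oxygen pushing electron density toward the methyl-bearing carbon of the alkyne. The forecaster thought that the carbon end of the dipole would be its more reactive end. It reasoned that the carbon-carbon contact should therefore be the stronger interaction, and that the nitrogen-carbon distance should be the longer of the two. For the barrier, the forecaster judged the dipole reactive and the alkyne a good match, and it expected this regiochemistry to add something to the climb.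

Now we put names on the board. Partner A is `C[C:7]#[N+:2][N-:4]c1ccccc1`, which bears N2, N4 and C7, and partner B is `C[C:8]#[C:9]OC`, which bears C8 and C9. The labelled reaction is `C[C:7]#[N+:2][N-:4]c1ccccc1.CO[C:9]#[C:8]C>>CO[c:9]1[c:7](C)[n:2][n:4](-c2ccccc2)[c:8]1C`. Reading the drawing, C7 carries a methyl group and is triply bonded to N2, and N4 carries the phenyl ring and the formal negative charge. On the other side C9 carries the methoxy group and C8 a methyl group. C7-C9 forms and N4-C8 forms, so a five-membered ring closes, and we arrive at `COc1c(C)nn(-c2ccccc2)c1C`.

What does the saddle point look like? We start with the carbon-carbon contact, where the optimised structure has C7-C9 at 2.24 Å at the transition state. The forecast of 2.20 Å for C7-C9 came out 0.04 Å too short, which counts as a hit. For scale we write beside it C7-C9 at 1.42 Å at the product end of the path.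

We move across the ring to the nitrogen side. There the geometry shows N4-C8 at 2.70 Å at the transition state. On that distance, the forecast of 2.55 Å for N4-C8 came out 0.15 Å too short, which counts as a hit. In the finished ring we find N4-C8 at 1.39 Å at the product end of the path.

The motion over the top comes next. The saddle point has a single imaginary frequency of 357i cm-1, and of the stretching of the two forming bonds in the imaginary mode, C7-C9 makes up 84%. As for the sequence on the way to the ring, along the path N4-C8 lags behind C7-C9, and the path has a single stage.

Distances are one measure, and bond orders are another. A word on definitions: bond orders are Wiberg bond orders in the IAO basis and charges are IAO charges, at B3LYP-D3(BJ)/def2-SVP. In the calculation we find C7-C9 with a bond order of 0.22 at the transition state and N4-C8 with a bond order of 0.13. The two multiple bonds of the starting molecules appear as C7-N2 with a bond order of 2.13 and C9-C8 with a bond order of 2.49. Expressed as progress, the two forming bonds have made 14% of their change in bond order on average. Where does that put the saddle point along the path? The blind forecast that the transition state would be early holds: this is an early transition state.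

How much charge passes between the two molecules at that point? By the same analysis, partner A has given up 0.05 e of charge at the transition state. The frontier orbitals go on the board too: the gap from the HOMO of partner A to the LUMO of partner B at B3LYP-D3(BJ)/def2-SVP, 6.9 eV, is larger than the gap from the HOMO of partner B to the LUMO of partner A at B3LYP-D3(BJ)/def2-SVP, 5.2 eV.

That leaves the energies, and we fix the convention before we write any: unless something else is named, an energy here is an electronic energy at ωB97M-V/def2-TZVP on geometries from B3LYP-D3(BJ)/def2-SVP in the gas phase, and a barrier is counted from the complex of the two partners. From one end of the path to the other, the calculation gives a -101.5 kcal/mol reaction energy in electronic energy between the minima at the two ends of the path at ωB97M-V/def2-TZVP//B3LYP-D3(BJ)/def2-SVP in the gas phase. The climb to the saddle point comes out as a barrier of 14.7 kcal/mol in electronic energy above the complex of the two partners at ωB97M-V/def2-TZVP//B3LYP-D3(BJ)/def2-SVP in the gas phase. For this height, the blind forecast of 12.5 kcal/mol for the barrier in electronic energy above the complex of the two partners at ωB97M-V/def2-TZVP//B3LYP-D3(BJ)/def2-SVP in the gas phase came out 2.2 kcal/mol too low.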